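What could the forecaster see, and what not? It had the two drawn structures, the reactant `C[C@H:5]1[C@@H](C#N)[N:4]1C` and the product `C[C-]1[C@@H](C#N)[NH+]1C`, the list of bonds that change, and the kind of energy asked for. It had no number from the calculation.

What do the structures say? The reactant is a ring of three atoms, one nitrogen and two carbons. N4 bears a methyl group. C5 bears a methyl group and the hydrogen H5. The other ring carbon bears the cyano group. In this step C5-H5 breaks and N4-H5 forms, while the ring itself stays as drawn. The product is drawn with a positive formal charge on N4 and a negative formal charge on C5. H5 passes between two atoms that are bonded to each other, so the reacting atoms N4, C5 and H5 make a ring of three atoms at the transition state.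

How high did the forecaster expect the barrier to be? The forecaster reasoned that the methyl group on C5 would do nothing to steady a negative charge there. It reasoned that the cyano group, one carbon away, could offer only an inductive pull. With no surroundings to steady the separated charges, the product was expected to lie high above the reactant. The forecaster argued that a hydrogen bridging two directly bonded atoms would have poor overlap, and that such a shift should be costly on its own. The costly product was expected to add to that.

Where did it expect the hydrogen to be at the transition state? The forecaster reasoned that the high-lying product should push the transition state toward the product side. H5 was therefore expected to stand closer to N4 than to C5, with the old bond stretched a good way.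

Where does the calculation put the hydrogen? C5-H5 begins as C5-H5 measuring 1.10 Å at the reactant end of the path, and the new bond ends as N4-H5 measuring 1.03 Å at the product end of the path. The saddle point shows N4-H5 at 1.22 Å and C5-H5 at 1.35 Å at the transition state. The calculation also finds a single imaginary frequency of 1186i cm-1, and the path has a single stage.

How far have the bonds changed there? A word on terms comes in here: by bond order is meant the Wiberg bond order in the IAO basis, by charge the IAO charge, at B3LYP-D3(BJ)/def2-SVP. The calculation gives a bond order of 0.48 for N4-H5 at the transition state and a bond order of 0.44 for C5-H5. On the whole, the two forming and breaking bonds have made 55% of their change in bond order on average. The charges on the way are C5 with a charge of 0.01 e at the reactant end of the path, then C5 with a charge of -0.15 e at the transition state.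

How high is the climb? The convention for energies: unless something else is named, an energy here is an electronic energy at ωB97M-V/def2-TZVP on geometries from B3LYP-D3(BJ)/def2-SVP in the gas phase, and a barrier is counted from the minimum at the reactant end of the path. The calculation gives a barrier of 77.9 kcal/mol in electronic energy above the minimum at the reactant end of the path at ωB97M-V/def2-TZVP//B3LYP-D3(BJ)/def2-SVP in the gas phase. For the step as a whole it gives a reaction energy of 50.9 kcal/mol in electronic energy between the minima at the two ends of the path at ωB97M-V/def2-TZVP//B3LYP-D3(BJ)/def2-SVP in the gas phase.

What became of the guesses? On the energy, the blind forecast of 70.0 kcal/mol for the barrier in electronic energy above the minimum at the reactant end of the path at ωB97M-V/def2-TZVP//B3LYP-D3(BJ)/def2-SVP in the gas phase came out 7.9 kcal/mol too low. On the new bond, the blind forecast of 1.22 Å for N4-H5 at the transition state came out exactly right, which counts as a hit. On the old bond, the forecast of 1.50 Å for C5-H5 came out 0.15 Å too long, which counts as a hit. On the place of the saddle point along the path, the blind forecast that the transition state would be late does not hold: this is a central transition state.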